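How high is the barrier in `CC(=O)[N-:8]/[N+:3](C)=[N:1]/C.COC[C:5]#[CH:9]>>COC[C:5]1=[CH:9][N:8](C(C)=O)[N:3](C)[N:1]1C`, and what does its transition state look like?

Seeing the structures, the forecaster thought that the bent three-nitrogen chain would need little distortion to reach the shape of the new ring. That ease should keep the barrier down.

Let us read the drawing slowly before going on. Partner A is `C/[N:1]=[N+:3](\C)[N-:8]C(C)=O`, which bears N1, N3 and N8, and partner B is `[CH:9]#[C:5]COC`, which bears C5 and C9. In partner A the chain runs N1, N3, N8. N1 and N3 each carry a methyl group, and N8 carries the acetyl group. N3 bears the formal positive charge and N8 the formal negative one. In partner B the methoxymethyl group stands on C5, and C9 is the terminal carbon with its hydrogen. Two bonds form, N1-C5 and N8-C9. The drawn product holds a ring of five atoms.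

The step drawn here, read from left to right, is a 1,3-dipolar cycloaddition of an azimine to an alkyne.

The forecaster reasoned that the acetyl group on N8 would damp the nucleophilicity of that end and raise the barrier a little. The forecaster judged the methoxymethyl group to be a weak influence. A terminal alkyne should be only a modest partner. From this balance the forecaster inferred one figure for the barrier.

The lengths came from the two ends of each partner. The forecaster argued that anionic N8 would be the more nucleophilic end of the dipole. The forecaster also argued that unsubstituted C9 would be the more accessible end of the alkyne. N8-C9 should therefore be the shorter of the two forming bonds, and N1-C5 should be the longer. The forecaster pictured both distances as still well beyond the final bonds. The forecaster reasoned that the geometry would stand well apart from the separated reactants. The forecaster concluded that the transition state would be central.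

Now take the calculation, one question at a time. The saddle point carries a single imaginary frequency of 312i cm-1, and the path has a single stage.

The optimised structure has N1-C5 measuring 2.24 Å at the transition state. The forecast of 2.30 Å for N1-C5 proved 0.06 Å too long, which counts as a hit.

The second forming bond comes in as N8-C9 measuring 2.08 Å. The forecast of 2.10 Å for N8-C9 proved 0.02 Å too long, which counts as a hit.

For scale, compare N1-C5 measuring 1.40 Å at the product end of the path and N8-C9 measuring 1.42 Å.

To say how far each bond has come we need a scale, and here the charges are IAO charges and the bond orders are of Wiberg's kind, in the IAO basis, at B3LYP-D3(BJ)/def2-SVP. The saddle point has N1-C5 with a bond order of 0.30 at the transition state and N8-C9 with a bond order of 0.35. Among the bonds already present, the same structure has N1-N3 with a bond order of 1.39 and C5-C9 with a bond order of 2.46. N1-C5 has covered 27% of the way to its product bond order, and N8-C9 has covered 34% of the way to its product bond order. On average the two forming bonds stand at 30% of their change in bond order. The blind forecast that the transition state would be central does not hold: this is an early transition state.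

Charge flow between the two molecules is the next question. Partner A has given up 0.03 e of charge at the transition state, and partner B has taken up 0.03 e of charge at the transition state. Among the frontier orbitals, the gap from the HOMO of partner B to the LUMO of partner A at B3LYP-D3(BJ)/def2-SVP, 5.3 eV, is smaller than the gap from the HOMO of partner A to the LUMO of partner B at B3LYP-D3(BJ)/def2-SVP, 7.0 eV.

That leaves the energy. Here energies are given in electronic energy at B3LYP-D3(BJ)/def2-TZVP//B3LYP-D3(BJ)/def2-SVP in the gas phase and a barrier is counted from the separated molecules, unless something else is named. The whole step carries a -57.2 kcal/mol reaction energy between the separate, relaxed molecules of the two sides, in electronic energy at B3LYP-D3(BJ)/def2-TZVP//B3LYP-D3(BJ)/def2-SVP in the gas phase.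

Splitting the climb into distortion and interaction, the 7.1 kcal/mol of electronic energy to distort partner A, the 9.9 kcal/mol of electronic energy to distort partner B and the electronic interaction energy of -10.1 kcal/mol between them add up to the barrier of 6.9 kcal/mol in electronic energy above the separated molecules at B3LYP-D3(BJ)/def2-SVP in the gas phase.

Set across several methods, on the geometries optimised at B3LYP-D3(BJ)/def2-SVP, the saddle point's and those of the minima on both sides, the barrier in electronic energy above the separated molecules in the gas phase comes to 6.9 kcal/mol at B3LYP-D3(BJ)/def2-SVP, 14.7 kcal/mol at B3LYP/6-31G(d), 12.3 kcal/mol at M06-2X/6-311+G(d,p), 14.8 kcal/mol at ωB97X-D/def2-TZVP and 11.9 kcal/mol at B3LYP-D3(BJ)/def2-TZVP. The blind forecast of 13.0 kcal/mol for the barrier in electronic energy above the separated molecules at B3LYP-D3(BJ)/def2-TZVP//B3LYP-D3(BJ)/def2-SVP in the gas phase proved 1.1 kcal/mol too high, which counts as a hit.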